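Look at the drawing with me and take the groups on and beside the reacting atoms: `CO[c:9]1oc(=O)[cH:8][cH:1][cH:5]1.FC(F)(F)[C:4]#[CH:6]>>CO[C@:9]12OC(=O)[C@H:8]([CH:1]=[CH:5]1)[CH:6]=[C:4]2C(F)(F)F`. The step drawn here, read from left to right, is a Diels-Alder reaction of a 2-pyrone with an alkyne. What does the pyrone carry? Its six-membered ring holds one oxygen, a carbonyl carbon, and C8, C1, C5 and C9. C9 bears a methoxy group and the ring oxygen, and it has no hydrogen. C8 bears one hydrogen and stands beside the carbonyl carbon. C1 and C5 each bear one hydrogen. And the alkyne? C4 bears the trifluoromethyl group, and C6 bears one hydrogen. Which bonds form? Two of them: C8-C6 and C9-C4. You can read the orientation straight from those labels: the carbon with the trifluoromethyl group joins the carbon with the methoxy group, and the other alkyne carbon joins the carbon beside the carbonyl. What happens to the bonds already there? C5-C9 and C8-C1, drawn double in the pyrone, each drop to a single bond. C1-C5 rises to a double bond. C6-C4, triple in the alkyne, is double in the product. What do you get? C9 and C8 are now bridgeheads, linked by three bridges of two atoms each: C5 and C1, C4 and C6, and the ring oxygen with the carbonyl carbon. A barrier is counted from the separated molecules; the geometries are those optimised in the gas phase, and a solvent model enters by single-point energies on them; the level is B3LYP-D3(BJ)/def2-SVP throughout, and the kind of energy is electronic. In the gas phase this step's barrier is 14.8 kcal/mol; in a conductor-like polarizable continuum model of acetonitrile it is 16.2 kcal/mol; the shift with the change of medium is +1.4 kcal/mol. Taking the 389 counted steps of the class together, a median shift of +1.3 kcal/mol is found, and a span of +0.4 kcal/mol to +2.2 kcal/mol for eight of ten; this step belongs to those counted and lies within that span. Where a further step of this class comes in, the barrier in the conductor-like model of acetonitrile is estimated as the one in the gas phase plus 1.3 kcal/mol; that estimate has a margin of 0.9 kcal/mol, the farthest that the span runs from its median; that margin is on the change of medium alone; with 0.9 kcal/mol of margin on 1.3 kcal/mol, eight cases of ten share the sign of the shift, while its size runs from +0.4 kcal/mol to +2.2 kcal/mol. With this step's own numbers the rule reads 14.8 kcal/mol plus 1.3 kcal/mol, or 16.1 kcal/mol; the barrier computed in the conductor-like model of acetonitrile is 16.2 kcal/mol, so that 0.1 kcal/mol lies between the two, inside the margin; had nothing been added, 1.4 kcal/mol would lie between the two.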